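`COC[C:3](=[C:8]=[O:2])[C:9](C)=[O:5].C[C:7]#[CH:10]>>COC[c:3]1[c:8](=[O:2])[cH:10][c:7](C)[o:5][c:9]1C`

`C[C:9](=[O:5])[C:3](c1ccco1)=[C:8]=[O:2].C[C:7]#[CH:10]>>C[c:9]1[o:5][c:7](C)[cH:10][c:8](=[O:2])[c:3]1-c1ccco1`

Taken from left to right as drawn, the one reaction is a [4+2] cycloaddition of an alpha-oxoketene with an alkyne to a 4H-pyran-4-one and so is the other.

The single change between the two structures is the group on C3: the methoxymethyl member has a methoxymethyl group there, the 2-furyl member a 2-furyl group. On the left-hand side of each reaction stand two molecules. One is propyne, with the triple bond C7-C10 and a methyl group on C7. The other is an alpha-oxoketene: C3 is doubly bonded to the ketene carbon C8, which carries O2, and singly bonded to C9, the carbonyl carbon of an acetyl group with its oxygen O5. The right-hand side of each reaction is one molecule with a six-membered ring that holds one oxygen atom. In ring order, the atoms are O5, C7, C10, C8, C3 and C9. Two bonds form, in both members alike: O5-C7 and C8-C10. No bond is gone. O5-C9 drops to a single bond, C3-C8 drops to a single bond, and C9-C3 rises to a double bond, while C7-C10 drops to a double bond. The changed group sits directly on C3 on both sides, on an atom whose bonds change; on the right-hand side, C3 stands in the ring between C8 and C9.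

Neither the kind of energy nor the level changes: each number is an electronic reaction energy at B3LYP-D3(BJ)/def2-SVP; lower means more negative or less positive, and a lower member is named only where the two differ by more than 1.0 kcal/mol; in the solvent model no structure is relaxed again: reactants and products stand as optimised in the gas phase; one definition serves both members: right-hand side less left-hand side, taken between the separate, relaxed molecules of the two sides.

Taken in the gas phase, the reaction energy is -64.9 kcal/mol in the methoxymethyl member's case and -67.2 kcal/mol in the 2-furyl member's; the two differ by 2.3 kcal/mol, with the 2-furyl member the lower.

The reaction energies in a conductor-like polarizable continuum model of acetonitrile are -63.6 kcal/mol (the methoxymethyl member) and -65.9 kcal/mol (the 2-furyl member); the 2-furyl member's reaction energy is the lower of the two, by 2.3 kcal/mol.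

Run the 2-furyl member's reaction forwards and the methoxymethyl member's backwards, on paper: the energy of that exchange is the 2-furyl member's reaction energy less the methoxymethyl member's.

Between the gas phase and the conductor-like model of acetonitrile the shifts in reaction energy are +1.3 kcal/mol for the methoxymethyl member, +1.3 kcal/mol for the 2-furyl member: the difference stays at -2.3 kcal/mol, the same to the tenth.

The count for this class covers 333 pairs built from 229 reactions: the median shift of a reaction energy is 0.9 kcal/mol in size, the median change of a difference 0.4 kcal/mol; eight in ten differences change by 1.1 kcal/mol or less; 217 pairs can be ranked in the gas phase, and in the conductor-like model of acetonitrile the ranking is unchanged in 196, reversed in 1 and lost, as too close, in 20; this pair was itself counted.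

In the case of one more pair from this class, take the difference as it stands in the gas phase and use that value in the conductor-like model of acetonitrile: eight pairs out of ten stay within 1.1 kcal/mol; in 196 of the 217 ranked pairs the lower member stays the same; for a single reaction energy the median shift is 0.9 kcal/mol, two times the difference's 0.4 kcal/mol or more; whether the continuum model is right in itself, these counts do not say.

In this pair the difference is the same to the tenth at both settings, within the rule's 1.1 kcal/mol; the 2-furyl member stays the lower member, in the gas phase and in the conductor-like model of acetonitrile.

How often such an estimate holds was counted on some computed cases of the class; for further cases it may hold less often.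

On the same geometries the more reliable ωB97M-V/def2-TZVP gives gas-phase reaction energies of -59.2 kcal/mol for the methoxymethyl member and -59.9 kcal/mol for the 2-furyl member. By those values the two reaction energies are too close to rank. In acetonitrile, by the same solvent shifts as above, they become -57.9 kcal/mol for the methoxymethyl member and -58.6 kcal/mol for the 2-furyl member, so there the two reaction energies are too close to rank.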